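What is the barrier of this step, and what becomes of its number as the kind of energy and the level of theory change?

In `CO[c:6]1o[cH:8][cH:3][cH:1]1` a methoxy group sits on C6, the ring oxygen joins C6 to C8, and C8 carries a hydrogen. In `C/[N:5]=[CH:7]/c1cccnc1` a methyl group sits on N5, and C7, doubly bonded to N5, carries a hydrogen and a pyridine ring. The step is drawn as `CO[c:6]1o[cH:8][cH:3][cH:1]1.C/[N:5]=[CH:7]/c1cccnc1>>CO[C@@:6]12O[C@@H:8]([CH:3]=[CH:1]1)[C@H:7](c1cccnc1)[N:5]2C`. The step drawn here, read from left to right, is a hetero-Diels-Alder reaction of a diene with a heterodienophile. Two bonds form, C8-C7 and C6-N5. C7-N5 drops to a single bond, C8-C3 and C1-C6 drop to single bonds, and C3-C1 rises to a double bond. The reacting atoms form a ring of six atoms at the exo transition state.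

The forecaster reasoned that the methoxy group would push density toward C8 and that the pyridyl ring would pull density from the imine. Such a pairing should lower the barrier. Against this, the furan ring should be a reluctant diene for having to give up its ring stabilization. The imine should be a poor dienophile because its nitrogen lone pair would repel the incoming diene. The forecaster inferred its barrier from this balance. It reasoned that turning two pi bonds into two sigma bonds should release energy, and that the lost ring stabilization and the bicyclic skeleton should take back part of it. It expected a net release of energy.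

The setting, unless another is named: electronic energy, ωB97M-V/def2-TZVP//B3LYP-D3(BJ)/def2-SVP, the gas phase, with a barrier measured from the separated molecules. The calculation finds a barrier of 21.6 kcal/mol above the separated molecules, in electronic energy at ωB97M-V/def2-TZVP//B3LYP-D3(BJ)/def2-SVP in the gas phase. The blind forecast of 26.0 kcal/mol for the barrier in electronic energy above the separated molecules at ωB97M-V/def2-TZVP//B3LYP-D3(BJ)/def2-SVP in the gas phase lies 4.4 kcal/mol over the calculated value.

Zero-point energy comes first, with a barrier of 22.7 kcal/mol above the separated molecules, in electronic energy with zero-point energy at ωB97M-V/def2-TZVP//B3LYP-D3(BJ)/def2-SVP in the gas phase. Enthalpy comes next, with a barrier of 22.0 kcal/mol above the separated molecules, in enthalpy at ωB97M-V/def2-TZVP//B3LYP-D3(BJ)/def2-SVP in the gas phase. The free energy then brings a barrier of 36.5 kcal/mol above the separated molecules, in free energy (harmonic, 1 atm) at ωB97M-V/def2-TZVP//B3LYP-D3(BJ)/def2-SVP in the gas phase. The treatment of low modes after Grimme gives each vibration an entropy between that of a harmonic oscillator and that of a free rotor, closer to the rotor the softer the vibration, and leaves zero-point energy and enthalpy harmonic. That treatment yields a barrier of 37.2 kcal/mol above the separated molecules, in free energy (low modes after Grimme, 1 atm) at ωB97M-V/def2-TZVP//B3LYP-D3(BJ)/def2-SVP in the gas phase. Changing the standard state gives a barrier of 34.6 kcal/mol above the separated molecules, in free energy (harmonic, 1 M) at ωB97M-V/def2-TZVP//B3LYP-D3(BJ)/def2-SVP in the gas phase. The same change with the low-mode treatment gives a barrier of 35.3 kcal/mol above the separated molecules, in free energy (low modes after Grimme, 1 M) at ωB97M-V/def2-TZVP//B3LYP-D3(BJ)/def2-SVP in the gas phase.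

Now the level of theory. With the saddle point and the minima on both sides kept as optimised at B3LYP-D3(BJ)/def2-SVP, the barrier in electronic energy above the separated molecules in the gas phase comes to 18.5 kcal/mol at B3LYP-D3(BJ)/def2-SVP, 29.5 kcal/mol at B3LYP/6-31G(d), 19.6 kcal/mol at M06-2X/6-311+G(d,p), 19.9 kcal/mol at ωB97X-D/def2-SVP and 21.6 kcal/mol at ωB97M-V/def2-TZVP. Taken one by one, set against B3LYP-D3(BJ)/def2-SVP, M06-2X/6-311+G(d,p)//B3LYP-D3(BJ)/def2-SVP raises the barrier, counted from the separated molecules, by 1.1 kcal/mol; both barriers are in electronic energy in the gas phase. Next, set against B3LYP-D3(BJ)/def2-SVP, ωB97X-D/def2-SVP//B3LYP-D3(BJ)/def2-SVP raises the barrier, counted from the separated molecules, by 1.4 kcal/mol; both barriers are in electronic energy in the gas phase. Finally, set against B3LYP-D3(BJ)/def2-SVP, B3LYP/6-31G(d)//B3LYP-D3(BJ)/def2-SVP raises the barrier, counted from the separated molecules, by 11.0 kcal/mol; both barriers are in electronic energy in the gas phase.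

The step leads to the product. The path has a reaction energy of 4.5 kcal/mol between the minima at the two ends of the path, in electronic energy at B3LYP-D3(BJ)/def2-SVP in the gas phase. It also has a reaction energy of -2.7 kcal/mol between the minima at the two ends of the path, in electronic energy at ωB97M-V/def2-TZVP//B3LYP-D3(BJ)/def2-SVP in the gas phase. The step has a reaction energy of -8.7 kcal/mol between the separate, relaxed molecules of the two sides, in electronic energy at ωB97M-V/def2-TZVP//B3LYP-D3(BJ)/def2-SVP in the gas phase. The blind forecast of -10.0 kcal/mol for the reaction energy in electronic energy between the separate, relaxed molecules of the two sides at ωB97M-V/def2-TZVP//B3LYP-D3(BJ)/def2-SVP in the gas phase lies 1.3 kcal/mol under the calculated value and counts as a hit.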